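Notes to self on the methyl shift in `[CH3:5][C:2](N)([NH2:4])C[C:9](N)=[O:6]`, going to `[H]/[N:4]=[C:2](\N)C[C:9]([CH3:5])(N)[OH:6]`. The forecaster pictured a methyl group handed across a short tether while a proton goes the other way round. Reading the drawn structures: C5 is the methyl carbon on C2, the carbon that bears two amino groups. C9 is the amide carbon, one methylene away from C2. In the step C2-C5 breaks and C5-C9 forms. In the same step N4-H4 breaks and O6-H4 forms. The reacting atoms N4, C2, C5, C9, O6 and H4 form a ring of six atoms at the transition state. The labelled reaction, for later reference, is `N[C:9](C[C:2](N)([NH2:4])[CH3:5])=[O:6]>>[H]/[N:4]=[C:2](\N)C[C:9](N)([OH:6])[CH3:5]`.

Now the reasoning from the structures alone. The forecaster reasoned that a saturated carbon would bridge two centres poorly, with an orbital that is badly directed for the task. It reasoned that the amide carbon would have to pyramidalise to take up the methyl group, and that this should cost energy. The forecaster thought that the proton arriving on the oxygen should soften that cost. A barrier well above that of a simple proton transfer was therefore expected. The forming bond to the methyl carbon was expected to be long at the saddle point. The proton was expected to sit roughly midway between nitrogen and oxygen. The forecaster judged the two sides of the reaction to be of comparable stability, so it expected a central transition state.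

On to the geometry of the optimised saddle point, starting with the carbon that migrates. The old bond shows a C2-C5 distance of 1.54 Å at the reactant end of the path, and then a C2-C5 distance of 2.49 Å at the transition state. For the new bond the calculation finds a C5-C9 distance of 2.22 Å. The forecast of 2.15 Å for C5-C9 was 0.07 Å too short, which counts as a hit.

Next the proton. On the nitrogen side the structure has an N4-H4 distance of 1.02 Å at the reactant end of the path and then an N4-H4 distance of 1.06 Å at the transition state. On the oxygen side there is an O6-H4 distance of 1.64 Å. About that length, the forecast of 1.25 Å for O6-H4 was 0.39 Å too short.

For the height of the step a convention is needed: the level is ωB97M-V/def2-TZVP//B3LYP-D3(BJ)/def2-SVP in the gas phase and the energies are given in electronic energy, unless something else is named; a barrier is counted from the minimum at the reactant end of the path. The climb comes out as a barrier in electronic energy above the minimum at the reactant end of the path at ωB97M-V/def2-TZVP//B3LYP-D3(BJ)/def2-SVP in the gas phase that comes to 70.8 kcal/mol. The blind forecast of 62.0 kcal/mol for the barrier in electronic energy above the minimum at the reactant end of the path at ωB97M-V/def2-TZVP//B3LYP-D3(BJ)/def2-SVP in the gas phase was 8.8 kcal/mol too low. The other end of the path gives a reaction energy in electronic energy between the minima at the two ends of the path at ωB97M-V/def2-TZVP//B3LYP-D3(BJ)/def2-SVP in the gas phase that comes to 9.6 kcal/mol. At this level the product lies further above the reactant than the forecaster's guess of comparable stability suggested.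

What remains is how far each bond has come at the saddle point. One definition for that: by bond order is meant the Wiberg bond order in the IAO basis, by charge the IAO charge, at B3LYP-D3(BJ)/def2-SVP. For the methyl carbon, C2-C5 has made 82% of its change in bond order at the transition state, and C5-C9 has made 37% of its change in bond order. For the proton, N4-H4 has made 19% of its change in bond order, and O6-H4 has made 16% of its change in bond order. Over the whole set, the four forming and breaking bonds have made 38% of their change in bond order on average. As to where the saddle point lies on the path, the blind forecast that the transition state would be central does not hold: this is an early transition state.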